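`COc1ccc([C:3]#[N+:1][CH2-:9])cc1.CC[C:2]#[CH:6]`

Notes to self on what "the barrier" means for this cycloaddition. Two new bonds: C3-C6 forms and C9-C2 forms. Reactants are `COc1ccc([C:3]#[N+:1][CH2-:9])cc1` and `CC[C:2]#[CH:6]`, and what comes out is `CC[C:2]1=[CH:6][C:3](c2ccc(OC)cc2)=[N:1][CH2:9]1`. C3, N1 and C9 sit in a row in one reactant, with the formal plus charge on N1 and the formal minus charge on C9. C2 and C6 are the two alkyne carbons of the other; C2 carries the ethyl group and C6 carries a hydrogen. The methoxyphenyl group stays on C3 throughout. In the drawn product the five labelled atoms make up a five-membered ring, and C6-C2 drops to a double bond, as does C3-N1.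

Questions to keep open. How high is the saddle point above the two reactants? How does that number move when the kind of energy is changed? How does it move when the functional and basis set are changed on the same geometries?

Convention before anything else: barriers are counted from the separated molecules; unless something else is named they are given in electronic energy, in the gas phase, at ωB97M-V/def2-TZVP//B3LYP-D3(BJ)/def2-SVP. For this saddle point the calculation finds a barrier in electronic energy above the separated molecules at ωB97M-V/def2-TZVP//B3LYP-D3(BJ)/def2-SVP in the gas phase that comes to 10.0 kcal/mol.

Now the ladder of energy kinds, one rung at a time. With the vibrational ground state counted in, there is a barrier in electronic energy with zero-point energy above the separated molecules at ωB97M-V/def2-TZVP//B3LYP-D3(BJ)/def2-SVP in the gas phase that comes to 10.6 kcal/mol. Thermal terms come next, with a barrier in enthalpy above the separated molecules at ωB97M-V/def2-TZVP//B3LYP-D3(BJ)/def2-SVP in the gas phase that comes to 10.4 kcal/mol. For the corrections themselves, going from electronic energy to electronic energy with zero-point energy at B3LYP-D3(BJ)/def2-SVP in the gas phase moves the barrier, counted from the separated molecules, by 0.6 kcal/mol, which counts as about the same. Likewise, going from electronic energy to enthalpy at B3LYP-D3(BJ)/def2-SVP in the gas phase moves the barrier, counted from the separated molecules, by 0.5 kcal/mol, which counts as about the same. The free energy is the next rung, and here the computed value is a barrier in free energy (harmonic, 1 atm) above the separated molecules at ωB97M-V/def2-TZVP//B3LYP-D3(BJ)/def2-SVP in the gas phase that comes to 21.6 kcal/mol. As a correction, going from electronic energy to free energy (harmonic, 1 atm) at B3LYP-D3(BJ)/def2-SVP in the gas phase raises the barrier, counted from the separated molecules, by 11.7 kcal/mol. Changing how the low modes are handled leads to a barrier in free energy (low modes after Grimme, 1 atm) above the separated molecules at ωB97M-V/def2-TZVP//B3LYP-D3(BJ)/def2-SVP in the gas phase that comes to 23.1 kcal/mol.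

The standard state of a free energy for dissolved species is an agreed reference concentration, the same for every species, in place of the reference pressure used for a gas. With the harmonic treatment and this other standard state, the saddle point has a barrier in free energy (harmonic, 1 M) above the separated molecules at ωB97M-V/def2-TZVP//B3LYP-D3(BJ)/def2-SVP in the gas phase that comes to 19.7 kcal/mol.

Then the level of theory, geometries untouched. Side by side: with the saddle point and the minima on both sides kept as optimised at B3LYP-D3(BJ)/def2-SVP, the barrier in electronic energy above the separated molecules in the gas phase comes to 7.2 kcal/mol at B3LYP-D3(BJ)/def2-SVP, 6.3 kcal/mol at PBE0-D3(BJ)/def2-SVP, 7.5 kcal/mol at PBE0-D3(BJ)/def2-TZVP, 10.4 kcal/mol at ωB97X-D/6-311+G(d,p) and 10.0 kcal/mol at ωB97M-V/def2-TZVP. Against the geometry's own level, going from B3LYP-D3(BJ)/def2-SVP to PBE0-D3(BJ)/def2-SVP//B3LYP-D3(BJ)/def2-SVP, in electronic energy in the gas phase, moves the barrier, counted from the separated molecules, by 0.8 kcal/mol, which counts as about the same. Also, going from B3LYP-D3(BJ)/def2-SVP to PBE0-D3(BJ)/def2-TZVP//B3LYP-D3(BJ)/def2-SVP, in electronic energy in the gas phase, moves the barrier, counted from the separated molecules, by 0.3 kcal/mol, which counts as about the same. For the third of these comparisons, going from B3LYP-D3(BJ)/def2-SVP to ωB97X-D/6-311+G(d,p)//B3LYP-D3(BJ)/def2-SVP, in electronic energy in the gas phase, raises the barrier, counted from the separated molecules, by 3.3 kcal/mol.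

Last entry, both free-energy changes applied at once: the calculation ends at a barrier in free energy (low modes after Grimme, 1 M) above the separated molecules at ωB97M-V/def2-TZVP//B3LYP-D3(BJ)/def2-SVP in the gas phase that comes to 21.2 kcal/mol.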